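`CC[N+:9](=[CH2:7])[O-:5].CC/[CH:1]=[N:3]/C`

What does exchanging the ethyl group on N9 for a cyclopropyl group do to the barrier of this cycloaddition and to its transition state? The ethyl member is `CC[N+:9](=[CH2:7])[O-:5].CC/[CH:1]=[N:3]/C>>CC[N:9]1[CH2:7][N:3](C)[C@@H:1](CC)[O:5]1`. The cyclopropyl member starts from the dipole `[CH2:7]=[N+:9]([O-:5])C1CC1`, meets the same imine, `CC/[CH:1]=[N:3]/C`, and gives `CC[C@H:1]1[O:5][N:9](C2CC2)[CH2:7][N:3]1C`. Each product holds a ring of five atoms. Two bonds form in the same step, C7-N3 and O5-C1, while C7-N9 and N3-C1 each drop to a single bond. The one change stands on N9, an atom that gains no new bond. N9 is bonded to C7 and to O5, and these two atoms each gain one, so the varied group sits next to both bond-forming ends of the dipole. Three questions open up. How far does the barrier move from one member to the other? Does either new bond run ahead at either transition state? Where does each step end?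

Energies come first: what follows is electronic energy at ωB97M-V/def2-TZVP on geometries from B3LYP-D3(BJ)/def2-SVP in the gas phase, with each barrier counted from the separated molecules, wherever nothing else is named. The members are compared by their endo transition states, and the exo ones are left out. In the calculation, from the cyclopropyl member to the ethyl member the barrier in electronic energy above the separated molecules at ωB97M-V/def2-TZVP//B3LYP-D3(BJ)/def2-SVP in the gas phase goes down by 1.6 kcal/mol, from 18.0 kcal/mol to 16.4 kcal/mol.

Now the two transition states, bond by bond. For the progress of the bonds, by bond order is meant the Wiberg bond order in the IAO basis, at B3LYP-D3(BJ)/def2-SVP. O5 and C7 both stand next to the varied group, and each carries a forming bond. Which of the two new bonds has come further? At the transition state of the cyclopropyl member, O5-C1 and C7-N3 are about equally far along. For the other member, O5-C1 and C7-N3 are about equally far along at the transition state of the ethyl member. Set side by side, the two members are about the same in the C7-N3 distance, the O5-C1 distance, the share of its change in bond order that C7-N3 has made and the share of its change in bond order that O5-C1 has made, all at the transition state. Along the path, the transition state is central in both members.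

Where does each step end? As computed, the reaction energy in electronic energy between the separate, relaxed molecules of the two sides at ωB97M-V/def2-TZVP//B3LYP-D3(BJ)/def2-SVP in the gas phase for the cyclopropyl member, -26.7 kcal/mol, is lower than that for the ethyl member, -25.4 kcal/mol.

A second pair of barriers stands beside the first: the barrier in electronic energy above the separated molecules at B3LYP-D3(BJ)/def2-SVP in the gas phase for the ethyl member, 13.4 kcal/mol, is lower than that for the cyclopropyl member, 15.7 kcal/mol.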